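`CC(C)(C)O/[CH:4]=[CH:3]/[CH2:2][O:1][C:8](C)=[CH2:5]`

The ring in which the bonds change has six atoms, O1, C2, C3, C4, C5 and C8, and at the saddle point it has the shape of a boat. In the reactant, `CC(C)(C)O/[CH:4]=[CH:3]/[CH2:2][O:1][C:8](C)=[CH2:5]`, these six atoms form an open chain that runs C5, C8, O1, C2, C3, C4. O1 is an ether oxygen between C2 and C8. C8 carries a methyl group and is double-bonded to C5, a methylene end. On the other side of O1, C2 is a methylene carbon attached to C3, and C3 is double-bonded to C4, with a trans arrangement across that double bond. C4 carries one hydrogen and a tert-butoxy group, whose own oxygen stands outside the ring. C5 and C4 are the two ends of the chain.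

In this step, C5-C4 forms and O1-C2 breaks, so the two ends of the chain are joined and the chain is cut at the ether oxygen. In the same step, C8-O1 rises to a double bond and C2-C3 rises to a double bond, while C5-C8 drops to a single bond and C3-C4 drops to a single bond.

The product is `CC(C)(C)O[C@@H:4]([CH2:5][C:8](C)=[O:1])[CH:3]=[CH2:2]`, an open-chain ketone. O1 is now the carbonyl oxygen on C8, and the methyl group remains on C8. C5 is a methylene carbon that bridges C8 and C4. C3 and C2 make up a vinyl group on C4, with C2 as its methylene end. The tert-butoxy group remains on C4, which now carries four different groups: the hydrogen, the tert-butoxy group, the vinyl group and the methylene carbon C5. C4 is therefore a stereocentre in the product, drawn with one configuration, and the reactant has no stereocentre.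

42 reactions that we have computed ourselves make up a card of this reaction's class: each, as drawn, a Claisen-type [3,3]-sigmatropic rearrangement of an allyl vinyl or allyl aryl ether, sulfide or amine, each with a path that joins its two ends; all of them are computed here along the path that passes through a boat-shaped saddle point, start from a 2,6-disubstituted allyl vinyl ether, and vary in the (E) group on the end carbon of the allyl part, with a methyl group on the oxygen-bearing vinyl carbon. A barrier counts from the minimum at the reactant end of the path; all energies are electronic, at ωB97M-V/def2-TZVP//B3LYP-D3(BJ)/def2-SVP in the gas phase. Eight of ten barriers of the card lie between 33.7 kcal/mol and 35.5 kcal/mol; the median is 34.9 kcal/mol. The card's test on itself: each member is left out in turn and given the median of the others; the mean absolute error is 0.5 kcal/mol, and 98% of the estimates lie within two kcal/mol. For this reaction the estimate, the median of the other members, is 35.0 kcal/mol. Its calculated barrier is 32.9 kcal/mol. That lies under the lower end of the span of the card's middle eight tenths. The estimate is 2.1 kcal/mol too high; this miss is larger than the card's mean error, 0.5 kcal/mol. At the saddle point, for C5-C4 the card's middle eight tenths run from 2.38 Å to 2.45 Å, the card's estimate is 2.42 Å, the calculated length 2.48 Å; for O1-C2 the card's middle eight tenths run from 1.93 Å to 2.02 Å, the card's estimate is 1.97 Å, the calculated length 2.08 Å. As judged by how far its bonds have changed, the saddle point is central.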